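Here are the two reactions as drawn: `c1cc([C:8]([C:7]2=[C:9]([CH3:1])CCC2)=[O:4])ccn1>>c1cc(/[C:8](=[C:7]2\CCC[C:9]2=[CH2:1])[OH:4])ccn1` and `Fc1cccc([C:8]([C:7]2=[C:9]([CH3:1])CCC2)=[O:4])c1>>Fc1cccc(/[C:8](=[C:7]2\CCC[C:9]2=[CH2:1])[OH:4])c1`.

One class holds both reactions shown: taken from left to right as drawn, either one is a [1,5] sigmatropic shift of hydrogen from a methyl group, cis to the carbonyl group, to the oxygen of an enone or enal, giving a dienol.

The single change between the two structures is the ring on C8. The 4-pyridyl member carries a six-membered ring with a nitrogen atom opposite the carbon bonded to C8. The 3-fluorophenyl member carries a benzene ring with fluorine on a carbon separated by one ring carbon from the carbon bonded to C8. On the left-hand side of either reaction stands a ketone: C8 bears that ring and the carbonyl oxygen O4, and is joined to C7 of a five-membered ring. C7 is double-bonded to C9, and C9 bears the methyl carbon C1 with its hydrogen H1. On the right-hand side stands the dienol: O4 is a hydroxyl oxygen on C8, and C1 is a methylene end on C9. Between the two sides, H1-O4 forms and H1-C1 breaks. C1-C9 rises to a double bond, C7-C8 rises to a double bond, C9-C7 drops to a single bond, and C8-O4 drops to a single bond. The changed ring sits on C8 on both sides, attached directly to an atom whose bonds change. The nitrogen of the 4-pyridyl member and the fluorine of the 3-fluorophenyl member lie further off, within that ring.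

The four numbers rest on the structures optimised in the gas phase; a reaction energy is, for both members, the difference between the reactant and the product, each at its lowest located minimum, left-hand side subtracted from right-hand side; lower means further towards the negative; at 1.0 kcal/mol or less apart, two reaction energies are too close to call; the reaction energies compared are electronic ones, from the single level B3LYP-D3(BJ)/def2-SVP.

For the reaction energy in the gas phase the calculation returns 11.3 kcal/mol for the 4-pyridyl member and 12.1 kcal/mol for the 3-fluorophenyl member: too close to call, the difference being 0.8 kcal/mol.

The 4-pyridyl member's reaction energy in a conductor-like polarizable continuum model of acetonitrile amounts to 12.2 kcal/mol, the 3-fluorophenyl member's to 13.3 kcal/mol, so that the 4-pyridyl member lies 1.1 kcal/mol lower.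

The difference, the 3-fluorophenyl member's reaction energy less the 4-pyridyl member's, is itself a reaction energy: that of a formal exchange, the 3-fluorophenyl member's reaction run forwards and the 4-pyridyl member's run backwards.

The 4-pyridyl member's reaction energy shifts by +0.9 kcal/mol between the gas phase and the conductor-like model of acetonitrile; the 3-fluorophenyl member's shifts by +1.2 kcal/mol; the difference was +0.8 kcal/mol and becomes +1.1 kcal/mol: a change of 0.3 kcal/mol.

From 120 reactions of this class 148 pairs were formed and counted: this change of medium shifts a reaction energy by 1.1 kcal/mol and the difference within a pair by 0.3 kcal/mol, median sizes; in eight pairs out of ten the difference changes by at most 0.7 kcal/mol; for the 89 pairs that can be ranked in the gas phase, the ranking in the conductor-like model of acetonitrile is the same in 85, reversed in none and too close to call in 4; this pair was itself counted for the class.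

Looking ahead to the next pair of this class, the difference in the conductor-like model of acetonitrile can be put equal to the one in the gas phase, a rule that is off by 0.7 kcal/mol or less eight times out of ten; the ranking is kept in 85 of 89 ranked pairs; a difference changes by 0.3 kcal/mol in the median, a reaction energy on its own shifts by 1.1 kcal/mol: at least twice as much; the accuracy of the continuum model is not what these counts test.

The rule, applied to this pair, misses by 0.3 kcal/mol, within the 0.7 kcal/mol allowed; no ranking can be given in the gas phase; in the conductor-like model of acetonitrile the 4-pyridyl member is the lower.

How often such an estimate holds was counted on some computed cases of the class; for further cases it may hold less often.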